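What do we really mean by "the barrier" of this step, when one saddle point can be quoted as several different numbers?

Let us start with the drawing, before any energy: `COc1cccc([C:2]([O:1][CH2:3][CH:8]=[CH2:9])=[CH2:7])c1>>COc1cccc([C:2](=[O:1])[CH2:7][CH2:9][CH:8]=[CH2:3])c1`. C2 carries a phenyl ring with a methoxy group in the meta position. C2 also holds O1 and, through a double bond, the methylene end C7. O1 is bonded to the methylene C3, C3 is bonded to C8, and C8 is double-bonded to the methylene end C9. The allyl fragment carries no further group. Going from left to right, C7-C9 forms and O1-C3 breaks. C2-O1 rises to a double bond, and so does C3-C8, while C7-C2 and C8-C9 each drop to a single bond. As drawn, from left to right, this step is a Claisen-type [3,3]-sigmatropic rearrangement of an allyl vinyl or allyl aryl ether, sulfide or amine. At the transition state the reacting atoms form a ring of six atoms, in the shape called a boat.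

From these structures one would expect a barrier close to that of the unsubstituted aliphatic parent. The forecaster reasoned that conjugation of the aryl group with the developing carbonyl should lower it. The forecaster expected next to nothing from the meta methoxy group. The boat shape was thought to raise the barrier again. For the energy of the step, the forecaster reasoned that gaining a carbon-oxygen double bond at the cost of a carbon-carbon double bond should make it strongly exothermic. It expected conjugation of the new ketone with the ring to add to this. Loss of the enol ether's conjugation with the ring should offset part of it.

For the energies that come next, unless the sentence names something else, read every energy as electronic energy at ωB97M-V/def2-TZVP on geometries from B3LYP-D3(BJ)/def2-SVP in the gas phase and every barrier as measured from the reactant at its lowest located minimum. For this saddle point the calculation arrives at a barrier that comes to 33.8 kcal/mol in electronic energy above the reactant at its lowest located minimum at ωB97M-V/def2-TZVP//B3LYP-D3(BJ)/def2-SVP in the gas phase. The blind forecast of 32.0 kcal/mol for the barrier in electronic energy above the reactant at its lowest located minimum at ωB97M-V/def2-TZVP//B3LYP-D3(BJ)/def2-SVP in the gas phase lies 1.8 kcal/mol under the calculated value and counts as a hit.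

So that is one answer to your question, and the level of theory supplies others. One set of structures, the saddle point and the minima on both sides as optimised at B3LYP-D3(BJ)/def2-SVP, gives a barrier in electronic energy above the reactant at its lowest located minimum in the gas phase of 27.7 kcal/mol at B3LYP-D3(BJ)/def2-SVP, 34.3 kcal/mol at M06-2X/6-31G(d), 34.8 kcal/mol at M06-2X/def2-TZVP, 33.7 kcal/mol at ωB97X-D/def2-TZVP and 33.8 kcal/mol at ωB97M-V/def2-TZVP. Each of the next comparisons starts from the level that made the geometries. In the first, with B3LYP-D3(BJ)/def2-SVP as the reference, M06-2X/6-31G(d)//B3LYP-D3(BJ)/def2-SVP gives a barrier, counted from the reactant at its lowest located minimum, that is 6.6 kcal/mol higher, in electronic energy in the gas phase. In the second, with B3LYP-D3(BJ)/def2-SVP as the reference, M06-2X/def2-TZVP//B3LYP-D3(BJ)/def2-SVP gives a barrier, counted from the reactant at its lowest located minimum, that is 7.1 kcal/mol higher, in electronic energy in the gas phase. In the third, with B3LYP-D3(BJ)/def2-SVP as the reference, ωB97X-D/def2-TZVP//B3LYP-D3(BJ)/def2-SVP gives a barrier, counted from the reactant at its lowest located minimum, that is 6.0 kcal/mol higher, in electronic energy in the gas phase.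

The medium is the last thing varied here. At B3LYP-D3(BJ)/def2-SVP, in electronic energy, a conductor-like polarizable continuum model of acetonitrile in place of the gas phase lowers the barrier, counted from the reactant at its lowest located minimum, by 1.3 kcal/mol. In the same way, at B3LYP-D3(BJ)/def2-SVP, in electronic energy, the SMD (solvation model based on density) continuum model of acetonitrile in place of the gas phase lowers the barrier, counted from the reactant at its lowest located minimum, by 1.2 kcal/mol. Turning to the other solvent, at B3LYP-D3(BJ)/def2-SVP, in electronic energy, a conductor-like polarizable continuum model of toluene in place of the gas phase moves the barrier, counted from the reactant at its lowest located minimum, by 0.7 kcal/mol: the two values count as about the same. Likewise, at B3LYP-D3(BJ)/def2-SVP, in electronic energy, the SMD (solvation model based on density) continuum model of toluene in place of the gas phase moves the barrier, counted from the reactant at its lowest located minimum, by 0.7 kcal/mol: the two values count as about the same.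

Where does the step lead? The path ends at the ketone `C=CCCC(=O)c1cccc(OC)c1`. The step has a -21.2 kcal/mol reaction energy in electronic energy between the minima at the two ends of the path at B3LYP-D3(BJ)/def2-SVP in the gas phase. It also has a -21.2 kcal/mol reaction energy in electronic energy between the minima at the two ends of the path at ωB97M-V/def2-TZVP//B3LYP-D3(BJ)/def2-SVP in the gas phase. The calculation adds a -21.7 kcal/mol reaction energy in electronic energy between the reactant and the product, each at its lowest located minimum at ωB97M-V/def2-TZVP//B3LYP-D3(BJ)/def2-SVP in the gas phase. The blind forecast of -20.0 kcal/mol for the reaction energy in electronic energy between the reactant and the product, each at its lowest located minimum at ωB97M-V/def2-TZVP//B3LYP-D3(BJ)/def2-SVP in the gas phase lies 1.7 kcal/mol over the calculated value and counts as a hit.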